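In the imine `C[N:2]=[CH2:5]`, N2 bears a methyl group and is double-bonded to C5, a methylene end with no further substituent. In the hemiaminal `C[CH:4](C)[CH:7]([OH:1])[NH2:3]`, C7 bears the hydroxyl group O1-H1, the amino group on N3, one hydrogen and C4; C4 is the central carbon of an isopropyl group, with two methyl groups and one hydrogen of its own. The step as drawn is `C[N:2]=[CH2:5].C[CH:4](C)[CH:7]([OH:1])[NH2:3]>>[O:1]=[CH:7][NH2:3].C[NH:2][CH2:5][CH:4](C)C`. The steps of its class are taken from two public data sets and computed anew: those in which the same pattern of bonds between the same elements forms, breaks and changes in order.

Two molecules enter and two leave. The carbon skeleton of the hemiaminal is severed at C7: C7-C4 breaks and C4-C5 forms, so the isopropyl group passes from C7 to the methylene carbon of the imine. In the same step O1-H1 breaks and H1-N2 forms, so the hydroxyl hydrogen passes from O1 to the imine nitrogen. C5-N2 drops to a single bond, and C7-O1 rises to a double bond. C7-N3 is drawn as a single bond on both sides, and the amino group stays on C7 with its two hydrogens. At the saddle point, six of the seven named atoms form a ring, and C7-N3, a bond that changes only in its computed order, lies outside it. One product is formamide, `[NH2:3][CH:7]=[O:1]`, in which C7 now bears a carbonyl oxygen, the amino group and one hydrogen. The other is the secondary amine `C[NH:2][CH2:5][CH:4](C)C`, in which N2 now bears the former H1 and C5 now bears the isopropyl carbon C4, making an isobutyl group on nitrogen.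

On geometries from B3LYP-D3(BJ)/def2-SVP throughout: electronic energies in the gas phase, with barriers from the separated molecules. From B3LYP/def2-SVP to B3LYP-D3(BJ)/def2-SVP this step's barrier goes from 59.3 kcal/mol to 51.6 kcal/mol: by -7.7 kcal/mol. Eight of ten of the 130 steps of its class computed alike show a move between -8.1 kcal/mol and -5.5 kcal/mol, with a median of -6.7 kcal/mol: this step lies inside that span. Add the class's median to a barrier at B3LYP/def2-SVP: in eight of ten or more of these steps the sum lay within 1.4 kcal/mol of the barrier at B3LYP-D3(BJ)/def2-SVP; on a next step of the class allow for as much. On this step itself 59.3 kcal/mol with the median added gives 52.6 kcal/mol, 1.0 kcal/mol from the 51.6 kcal/mol at B3LYP-D3(BJ)/def2-SVP: within that allowance; without the median added the miss is 7.7 kcal/mol; this step is one of the 130 steps counted.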